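In the reaction `C[B:4](C)[CH2:6][C:9](c1ccc(Cl)cc1)=[O:3]>>C[B:4](C)[O:3][C:9](c1ccc(Cl)cc1)=[CH2:6]`, B4-O3 forms and B4-C6 breaks. As drawn, from left to right, this step is a 1,3-shift of boron from carbon to oxygen in an alpha-boryl ketone. The reactant, `C[B:4](C)[CH2:6][C:9](=[O:3])c1ccc(Cl)cc1`, is an open-chain ketone. Its carbonyl carbon C9 carries three partners: the oxygen O3, held by a double bond; a benzene ring; and the methylene carbon C6. That benzene ring has six carbons and holds a chlorine atom para to the carbonyl group. C6 bears two hydrogens and links C9 to the boron atom. B4 is bonded to three carbons: C6 and the carbons of two methyl groups. O3 is terminal, bonded to C9 alone, and the reactant has no bond between B4 and O3. The four atoms B4, C6, C9 and O3 thus form an open chain, and no atom on either side of the reaction bears a formal charge.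

Among these four atoms, one bond forms, one breaks, and two change their order. B4-O3 forms, joining the boron atom to the carbonyl oxygen. B4-C6 breaks, which separates the boron atom from the methylene carbon. C6-C9 rises to a double bond, and C9-O3 drops to a single bond. The hydrogens on C6, the methyl groups on B4, the benzene ring and the chlorine atom stay attached where they stand in the reactant.

The product, `[CH2:6]=[C:9]([O:3][B:4](C)C)c1ccc(Cl)cc1`, is a boron enolate. New in it are the B4-O3 bond and the C6-C9 double bond: O3 now bridges C9 and B4, and C6 is a methylene end.

In this class one molecule passes through the saddle point; level, geometries and harmonic frequencies: B3LYP-D3(BJ)/def2-SVP, gas phase; both barriers count from the reactant at its lowest located minimum. Zero-point energy is what a molecule's vibrations keep at absolute zero; a barrier takes in its change from starting point to saddle point. 9.1 kcal/mol in electronic energy, 9.1 kcal/mol with zero-point energy: a correction of 0.0 kcal/mol. Over 59 counted reactions of the class: a median of -0.8 kcal/mol, -2.0 kcal/mol to -0.1 kcal/mol for four in five. Taking 0.8 kcal/mol off the electronic barrier of each of these reactions gave the one with zero-point energy to within 1.2 kcal/mol in at least four cases in five: the margin to keep. What the median correction gives here, 8.3 kcal/mol, misses the computed 9.1 kcal/mol by 0.8 kcal/mol: inside the margin.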